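For the step `C[C@H:9]([N:4](N)N)[CH2:5][OH:8]>>C[C@@H:9]([OH:8])[CH2:5][N:4](N)N`, how high is the barrier and what does the transition state look like?

The forecaster could see the structures, the bonds that change, the level, the medium and the question; it could see no number of the calculation. The structures show the following. In the reactant, C5 is a methylene carbon that carries the hydroxyl oxygen O8, and C9 carries the methyl group and N4. In the product, O8 stands on C9 and N4 stands on C5. C5 and C9 stay bonded to each other. The hydrogen stays on O8, and the two amino groups stay on N4. Neither end carries a formal charge. C5-O8 and C9-N4 break, while C5-N4 and C9-O8 form, and the reacting atoms form a ring of four atoms at the transition state.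

The forecaster reasoned that the two groups would trade places in a single concerted exchange. The forecaster argued that O8 and N4 would both have to bridge the carbon-carbon bond. The forecaster thought that this geometry would be orbitally poor for exchanging two single bonds. The forecaster judged that the methyl group and the amino groups would offer no real stabilisation. The forecaster concluded that the exchange should be costly. The forecaster judged the two ends to be close in energy. It reasoned that the swap looked symmetric. The forecaster concluded that the transition state should sit centrally. The forecaster expected C5-O8 to start as the shorter bond and to stretch less than C9-N4.

Now to the saddle point itself. The optimised structure has a single imaginary frequency of 866i cm-1. Next comes the motion in that mode. Of the stretching of the four forming and breaking bonds in the imaginary mode, C5-O8 makes up 28%, and of the stretching of the four forming and breaking bonds in the imaginary mode, C9-O8 makes up 22%.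

The breaking bond on C5 is the place to begin with the geometry. The path starts with C5-O8 at 1.42 Å at the reactant end of the path and reaches C5-O8 at 2.07 Å at the transition state. The forecast of 1.95 Å for C5-O8 is 0.12 Å shorter than the calculated value and counts as a hit.

The breaking bond on C9 is the other one to follow. Here the path opens with C9-N4 at 1.47 Å at the reactant end of the path and arrives at C9-N4 at 1.82 Å at the transition state. The forecast of 2.05 Å for C9-N4 is 0.23 Å longer than the calculated value. The guess that C5-O8 would stretch less than C9-N4 does not hold: C5-O8 stretches more.

The two new bonds close the same ring from the other side. The saddle point has C5-N4 at 1.77 Å, on the way to C5-N4 at 1.45 Å at the product end of the path. For the new bond on C9, the calculation has C9-O8 at 2.13 Å at the transition state, on the way to C9-O8 at 1.42 Å at the product end of the path. C9-O8 at the transition state, 2.13 Å, is longer than C5-O8, 2.07 Å.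

Lengths alone leave the electrons out of the account. By bond order is meant the Wiberg bond order in the IAO basis, by charge the IAO charge, at B3LYP-D3(BJ)/def2-SVP. The forming pair shows C5-N4 with a bond order of 0.56 at the transition state and C9-O8 with a bond order of 0.25. The breaking pair shows C5-O8 with a bond order of 0.29 and C9-N4 with a bond order of 0.52. The charges belong beside these values. Oxygen goes from -0.54 e on O8 at the reactant end of the path to -0.81 e on O8 at the transition state. Its new partner goes from -0.01 e on C9 at the reactant end of the path to 0.10 e on C9 at the transition state.

How far has each bond come? C5-N4 has covered 55% of the way to its product bond order, and C9-O8 has covered 23% of the way to its product bond order. C5-O8 has covered 73% of the way to its product bond order, while C9-N4 has covered 47% of the way to its product bond order. The four forming and breaking bonds have made 50% of their change in bond order on average. The blind forecast that the transition state would be central holds: the saddle point is central. Along the path the bonds change in one stage, and along the path C5-O8 changes before C9-O8.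

The energy remains to be answered. Barriers are counted from the minimum at the reactant end of the path; unless something else is named they are given in electronic energy, in the gas phase, at ωB97M-V/def2-TZVP//B3LYP-D3(BJ)/def2-SVP. The step as a whole comes with a reaction energy in electronic energy between the minima at the two ends of the path at ωB97M-V/def2-TZVP//B3LYP-D3(BJ)/def2-SVP in the gas phase that comes to -2.4 kcal/mol. For the climb to the saddle point, the calculation gives a barrier of 90.1 kcal/mol in electronic energy above the minimum at the reactant end of the path at ωB97M-V/def2-TZVP//B3LYP-D3(BJ)/def2-SVP in the gas phase. The blind forecast of 62.0 kcal/mol for the barrier in electronic energy above the minimum at the reactant end of the path at ωB97M-V/def2-TZVP//B3LYP-D3(BJ)/def2-SVP in the gas phase lies 28.1 kcal/mol under the calculated value.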